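In `CCOC(=O)/[CH:1]=[CH:3]/C` the alkene carbon C1 carries the ethyl ester group and its neighbour C3 carries a methyl group, the two substituents lying trans across the double bond. The partner `[CH:6]#[N+:7][NH-:5]` is a chain of three heavy atoms: C6 bears one hydrogen, N7 in the middle has the formal positive charge, and N5 bears one hydrogen and the formal negative charge. In the product `CCOC(=O)[C@@H:1]1[NH:5][N:7]=[CH:6][C@H:3]1C` C6-C3 is a new bond, N5-C1 is a new bond, C6-N7 drops to a double bond, and C3-C1 drops to a single bond. The reacting atoms form a ring of five atoms at the transition state, where the ester carbonyl group lies s-cis to the reacting C3-C1 double bond.

From the structures alone, the forecaster reasoned that both new bonds would close in one step through a single transition state. It reasoned that the filled orbital of the three-atom partner would interact with the empty orbital of the alkene, which the conjugated ester was thought to bring down in energy. The methyl group on C3 was expected to add something to the barrier. The forecaster judged the three-atom partner to be a species of high energy, and it argued that trading two pi bonds for two sigma bonds should release a great deal of energy.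

The free energy of activation is what separates the transition state from the chosen starting point on the free-energy scale, and it is the quantity that enters the rate constant in transition state theory.

Any energy needs a convention: the level is ωB97M-V/def2-TZVP//B3LYP-D3(BJ)/def2-SVP in the gas phase and the energies are given in electronic energy, unless something else is named; a barrier is counted from the separated molecules. For the saddle point the calculation gives a barrier of 5.9 kcal/mol in electronic energy above the separated molecules at ωB97M-V/def2-TZVP//B3LYP-D3(BJ)/def2-SVP in the gas phase. On the height of this step: the blind forecast of 13.0 kcal/mol for the barrier in electronic energy above the separated molecules at ωB97M-V/def2-TZVP//B3LYP-D3(BJ)/def2-SVP in the gas phase lies 7.1 kcal/mol over the calculated value. The product side is reached with a reaction energy in electronic energy between the separate, relaxed molecules of the two sides at ωB97M-V/def2-TZVP//B3LYP-D3(BJ)/def2-SVP in the gas phase that comes to -65.5 kcal/mol. The blind forecast of -50.0 kcal/mol for the reaction energy in electronic energy between the separate, relaxed molecules of the two sides at ωB97M-V/def2-TZVP//B3LYP-D3(BJ)/def2-SVP in the gas phase lies 15.5 kcal/mol over the calculated value.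

The same saddle point carries other numbers once the kind of energy is changed. With vibrations in their ground states included, the result is a barrier of 7.3 kcal/mol in electronic energy with zero-point energy above the separated molecules at ωB97M-V/def2-TZVP//B3LYP-D3(BJ)/def2-SVP in the gas phase. Thermal terms then lead to a barrier of 6.7 kcal/mol in enthalpy above the separated molecules at ωB97M-V/def2-TZVP//B3LYP-D3(BJ)/def2-SVP in the gas phase. Next in the series stands a barrier of 18.9 kcal/mol in free energy (harmonic, 1 atm) above the separated molecules at ωB97M-V/def2-TZVP//B3LYP-D3(BJ)/def2-SVP in the gas phase. Another treatment of the soft vibrations yields a barrier of 19.4 kcal/mol in free energy (low modes after Grimme, 1 atm) above the separated molecules at ωB97M-V/def2-TZVP//B3LYP-D3(BJ)/def2-SVP in the gas phase. A change of standard state leaves a barrier of 17.5 kcal/mol in free energy (low modes after Grimme, 1 M) above the separated molecules at ωB97M-V/def2-TZVP//B3LYP-D3(BJ)/def2-SVP in the gas phase.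

The remaining choice is the starting point of the count. The two partners can form a complex ahead of the saddle point, and from there the step shows a barrier of 12.3 kcal/mol in electronic energy above the complex of the two partners at ωB97M-V/def2-TZVP//B3LYP-D3(BJ)/def2-SVP in the gas phase. From the same zero the calculation finds a barrier of 15.6 kcal/mol in free energy (harmonic, 1 atm) above the complex of the two partners at ωB97M-V/def2-TZVP//B3LYP-D3(BJ)/def2-SVP in the gas phase.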